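In `ClC(Cl)(Cl)[C:8]([O:4][C@H:6](c1ccc(Br)cc1)[CH:5]=[CH2:1])=[NH:9]`, C8 carries a trichloromethyl group, a double bond to N9 and a single bond to O4. N9 bears one hydrogen. O4 leads on to C6, which bears the bromophenyl ring and one hydrogen and is joined to the vinyl group C5 and C1. The atoms N9, C8, O4, C6, C5 and C1 thus form one chain, with N9 and C1 as its two ends. The step as drawn is `ClC(Cl)(Cl)[C:8]([O:4][C@H:6](c1ccc(Br)cc1)[CH:5]=[CH2:1])=[NH:9]>>ClC(Cl)(Cl)[C:8](=[O:4])[NH:9][CH2:1]/[CH:5]=[CH:6]/c1ccc(Br)cc1`. N9-C1 forms and O4-C6 breaks. C8-O4 rises to a double bond and C6-C5 rises to a double bond, while N9-C8 drops to a single bond and C5-C1 drops to a single bond. The step drawn here, read from left to right, is a [3,3]-sigmatropic rearrangement of an allylic imidate to an amide (the Overman type).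

From the structures one would expect the bromophenyl ring to stabilize positive character at C6 as O4-C6 stretches. The forecaster reasoned that O4-C6 should therefore change ahead of N9-C1. The forecaster expected the stabilization at C6 to lower the barrier a little from that of a thermal rearrangement of this type. The forecaster reasoned that the new carbon-oxygen double bond and the conjugation of the new alkene with the ring should give a large driving force. The forecaster inferred that the transition state should be early and reached before much of the new bond has formed. The forecaster expected a single transition state and no intermediate, so the path should run in one stage.

The bond orders are of Wiberg's kind, in the IAO basis and the charges are IAO charges. What follows is electronic energy at B3LYP-D3(BJ)/def2-SVP in the gas phase wherever nothing else is named, with each barrier counted from the minimum at the reactant end of the path. The path computed for this step runs through the chair saddle point. The atoms to look at are N9 and C1 on one side and O4 and C6 on the other: at 3% of the stretch of the path in which the bonds change the electronic energy at B3LYP-D3(BJ)/def2-SVP in the gas phase is 15.6 kcal/mol above the minimum at the reactant end of the path, with N9-C1 at 2.73 Å (bond order 0.03), O4-C6 at 1.53 Å (0.80).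

Where on this stretch does the saddle point stand? The transition state lies at 40% of the stretch of the path in which the bonds change. The blind forecast that the transition state would be early does not hold: the two forming and breaking bonds have made 41% of their change in bond order at the transition state, on average: by that measure (under 40% early, over 60% late) it is central; where it lies on the way, in per cent of the stretch, is another measure.

How high is the barrier? The calculation gives a barrier in electronic energy above the minimum at the reactant end of the path at ωB97M-V/def2-TZVP//B3LYP-D3(BJ)/def2-SVP in the gas phase that comes to 32.5 kcal/mol. Beside it stands a barrier in electronic energy above the minimum at the reactant end of the path at B3LYP-D3(BJ)/def2-SVP in the gas phase that comes to 25.4 kcal/mol. The blind forecast of 27.0 kcal/mol for the barrier in electronic energy above the minimum at the reactant end of the path at B3LYP-D3(BJ)/def2-SVP in the gas phase came out 1.6 kcal/mol too high, which counts as a hit.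

Do O4-C6 and N9-C1 change together or one after the other? O4-C6 reaches half of its change at 32% of the stretch of the path in which the bonds change; N9-C1 reaches half of its change at 63% of that stretch. The blind forecast that O4-C6 would change before N9-C1 along the path holds: along the path N9-C1 lags behind O4-C6. As for the form of the path, the forecast that the path would run in one stage holds: the path has a single stage.

Towards the other side of the stretch the atoms to look at are again N9, C1, O4 and C6: at 98% of the stretch of the path in which the bonds change the electronic energy at B3LYP-D3(BJ)/def2-SVP in the gas phase is 1.0 kcal/mol below the minimum at the reactant end of the path, with N9-C1 at 1.54 Å (bond order 0.91), O4-C6 at 2.47 Å (0.02). At 98% of that stretch the path is not yet at its end: the energy there lies 22.7 kcal/mol above the minimum at the product end of the path. The calculation puts the whole step at a reaction energy of -23.7 kcal/mol in electronic energy between the minima at the two ends of the path at B3LYP-D3(BJ)/def2-SVP in the gas phase.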